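What sits on the reacting atoms can be read from the step as drawn: `Clc1ccc(-[c:4]2nc[cH:8][n:7][n:5]2)cc1.c1csc([C:6]#[CH:3])c1>>Clc1ccc(-[c:4]2nc[cH:8][c:6](-c3cccs3)[cH:3]2)cc1.[N:7]#[N:5]`. In the triazine, C4 carries the chlorophenyl group and stands between N5 and a ring nitrogen that has no label. C8 carries a hydrogen and is bonded to N7, and N7 is bonded to N5. In the alkyne, C6 carries the thiophene ring and C3 carries a hydrogen.

What has to change? The drawing answers that much. C4-C3 forms and C8-C6 forms, while C4-N5 breaks and N7-C8 breaks. N5 and N7 leave as dinitrogen, and the ring of the product holds six atoms, one of them nitrogen. The step drawn here, read from left to right, is a Diels-Alder reaction of a triazine or pyridazine with an alkyne in which dinitrogen leaves in the same kinetic step. From the saddle point the path followed at this level leads down to the aromatic ring and dinitrogen and passes the bicyclic adduct's geometry without stopping at a minimum.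

The drawing gives no energy, so what remains to be known? How high is the saddle point? And how much of that number belongs to the step, and how much to the level used? The saddle point and the minima on both sides were optimised at B3LYP-D3(BJ)/def2-SVP in the gas phase, and each further level is a single point on those geometries. For what follows, unless the sentence names something else, read every energy as electronic energy at B3LYP-D3(BJ)/def2-SVP in the gas phase and every barrier as measured from the separated molecules.

The starting value is a barrier that comes to 21.5 kcal/mol in electronic energy above the separated molecules at B3LYP-D3(BJ)/def2-SVP in the gas phase. What remains once the dispersion term is taken away? That single point carries a barrier that comes to 31.6 kcal/mol in electronic energy above the separated molecules at B3LYP/def2-SVP//B3LYP-D3(BJ)/def2-SVP in the gas phase. A sceptic then asks for other levels on the same structures. The next single point brings a barrier that comes to 23.1 kcal/mol in electronic energy above the separated molecules at M06-2X/6-311+G(d,p)//B3LYP-D3(BJ)/def2-SVP in the gas phase. The one after it brings a barrier that comes to 24.0 kcal/mol in electronic energy above the separated molecules at ωB97M-V/def2-TZVP//B3LYP-D3(BJ)/def2-SVP in the gas phase.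

What about the whole step, from the two reactants to the two products? The level of the geometries has a -96.6 kcal/mol reaction energy in electronic energy between the separate, relaxed molecules of the two sides at B3LYP-D3(BJ)/def2-SVP in the gas phase. The first single point comes with a -92.2 kcal/mol reaction energy in electronic energy between the separate, relaxed molecules of the two sides at B3LYP/def2-SVP//B3LYP-D3(BJ)/def2-SVP in the gas phase. The second comes with a -98.1 kcal/mol reaction energy in electronic energy between the separate, relaxed molecules of the two sides at M06-2X/6-311+G(d,p)//B3LYP-D3(BJ)/def2-SVP in the gas phase. The third comes with a -99.5 kcal/mol reaction energy in electronic energy between the separate, relaxed molecules of the two sides at ωB97M-V/def2-TZVP//B3LYP-D3(BJ)/def2-SVP in the gas phase.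

One question is left for the barrier: how large is each shift, and in which direction, when it is counted against the level of the geometries? The dispersion term comes first, in the order already taken: at B3LYP-D3(BJ)/def2-SVP, in electronic energy, the D3(BJ) dispersion term lowers the barrier, counted from the separated molecules, by 10.1 kcal/mol. Next, going from B3LYP-D3(BJ)/def2-SVP to M06-2X/6-311+G(d,p)//B3LYP-D3(BJ)/def2-SVP, in electronic energy in the gas phase, raises the barrier, counted from the separated molecules, by 1.6 kcal/mol. Finally, going from B3LYP-D3(BJ)/def2-SVP to ωB97M-V/def2-TZVP//B3LYP-D3(BJ)/def2-SVP, in electronic energy in the gas phase, raises the barrier, counted from the separated molecules, by 2.5 kcal/mol.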